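In the sulfide `C[S:9]C` the sulfur S9 carries two methyl groups and no charge. In its partner `[CH3:3][F:1]` the carbon C3 carries three hydrogens and the fluorine F1, and this molecule is neutral too. The reaction is drawn as `C[S:9]C.[CH3:3][F:1]>>C[S+:9](C)[CH3:3].[F-:1]`. The bond S9-C3 forms and the bond C3-F1 breaks, so the sulfur ends up with three methyl groups and a positive formal charge, while the fluorine leaves as an anion. As drawn, from left to right, this step is a bimolecular alkylation of a sulfide by an alkyl halide to a sulfonium salt.

The forecaster reasoned that S9, with its two lone pairs, would attack C3 from the side opposite F1. It expected the two methyl groups on sulfur to pose no obstacle. The forecaster reasoned that the difficulty lay entirely in the leaving group. It thought that the C3-F1 bond was short, strong and poorly polarizable. The forecaster argued that the fluorine would have to take on a large share of negative charge while that bond was still substantially intact. The polar continuum should lower the cost of separating charge, but it would not make up for the strength of the bond being broken. For the overall step, the forecaster reasoned that two neutral molecules would give a pair of ions, and that this charge separation would be costly even after solvation. It thought that the compact fluoride would be strongly solvated and that the sulfonium cation would be moderately stabilized. The forecaster concluded that the step would be uphill but not prohibitively so.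

The level is ωB97M-V/def2-TZVP//B3LYP-D3(BJ)/ma-def2-SVP (with p functions on hydrogen) in a conductor-like polarizable continuum model of acetonitrile and the energies are given in electronic energy, unless something else is named; a barrier is counted from the separated molecules; the geometries were optimised in that medium too. The climb to the saddle point comes out as a barrier of 30.5 kcal/mol in electronic energy above the separated molecules at ωB97M-V/def2-TZVP//B3LYP-D3(BJ)/ma-def2-SVP (with p functions on hydrogen) in a conductor-like polarizable continuum model of acetonitrile. The blind forecast of 38.0 kcal/mol for the barrier in electronic energy above the separated molecules at ωB97M-V/def2-TZVP//B3LYP-D3(BJ)/ma-def2-SVP (with p functions on hydrogen) in a conductor-like polarizable continuum model of acetonitrile lies 7.5 kcal/mol over the calculated value.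

Turning to the level of theory, on the geometries optimised at B3LYP-D3(BJ)/ma-def2-SVP (with p functions on hydrogen), the saddle point's and those of the minima on both sides, the barrier in electronic energy above the separated molecules in a conductor-like polarizable continuum model of acetonitrile comes to 23.7 kcal/mol at B3LYP-D3(BJ)/ma-def2-SVP (with p functions on hydrogen), 25.1 kcal/mol at B3LYP-D3(BJ)/def2-TZVP, 32.6 kcal/mol at M06-2X/def2-TZVP, 30.5 kcal/mol at ωB97X-D/def2-TZVP and 30.5 kcal/mol at ωB97M-V/def2-TZVP.

The step ends with a reaction energy of 8.6 kcal/mol in electronic energy between the minima at the two ends of the path at ωB97M-V/def2-TZVP//B3LYP-D3(BJ)/ma-def2-SVP (with p functions on hydrogen) in a conductor-like polarizable continuum model of acetonitrile. It also has a reaction energy of 5.2 kcal/mol in electronic energy between the minima at the two ends of the path at B3LYP-D3(BJ)/ma-def2-SVP (with p functions on hydrogen) in a conductor-like polarizable continuum model of acetonitrile. Its two sides show a reaction energy of 18.8 kcal/mol in electronic energy between the separate, relaxed molecules of the two sides at ωB97M-V/def2-TZVP//B3LYP-D3(BJ)/ma-def2-SVP (with p functions on hydrogen) in a conductor-like polarizable continuum model of acetonitrile. The blind forecast of 17.0 kcal/mol for the reaction energy in electronic energy between the separate, relaxed molecules of the two sides at ωB97M-V/def2-TZVP//B3LYP-D3(BJ)/ma-def2-SVP (with p functions on hydrogen) in a conductor-like polarizable continuum model of acetonitrile lies 1.8 kcal/mol under the calculated value and counts as a hit.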